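`O=[c:3]1[o:7][n:1][c:9](-[c:5]2ccncc2)[o:4]1`

Before any number, what does the drawing itself say? C9 carries a pyridine ring through C5 and is bound to N1 and O4, while C3 carries an exocyclic oxygen and is bound to O4 and O7; N1 and O7 are joined, which closes a five-membered ring: `O=[c:3]1[o:7][n:1][c:9](-[c:5]2ccncc2)[o:4]1>>O=[C:3]=[O:7].c1c[c:5]([N:1]=[C:9]=[O:4])ccn1`. The step drawn here, read from left to right, is a loss of carbon dioxide from a dioxazolone to an isocyanate (the Lossen type).

Which bonds have to change? C5-N1 forms, while C5-C9, N1-O7 and C3-O4 break, so the pyridine ring ends up on N1 and C3 leaves with O7 and its exocyclic oxygen.

What might that cost? The forecaster reasoned that four bonds changing in one transition state should carry a price. It argued that the weak nitrogen-oxygen bond should help to pay that price. The forecaster judged the pyridine ring a weak aid to the shift, because that ring should be poor in electrons. And where should the step end? The forecaster argued that carbon dioxide and the isocyanate should be very stable products. It expected the aryl shift to trade one single bond for another.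

So how high is the climb, and on what scale is it counted? Energies are given in electronic energy at ωB97M-V/def2-TZVP//B3LYP-D3(BJ)/def2-SVP in the gas phase, unless something else is named, and a barrier is counted from the reactant at its lowest located minimum. The calculation finds a barrier in electronic energy above the reactant at its lowest located minimum at ωB97M-V/def2-TZVP//B3LYP-D3(BJ)/def2-SVP in the gas phase that comes to 45.2 kcal/mol. The blind forecast of 36.0 kcal/mol for the barrier in electronic energy above the reactant at its lowest located minimum at ωB97M-V/def2-TZVP//B3LYP-D3(BJ)/def2-SVP in the gas phase came out 9.2 kcal/mol too low.

Is a bare electronic energy all that one needs to know? Vibrations at their zero point enter next, and the computed value is a barrier in electronic energy with zero-point energy above the reactant at its lowest located minimum at ωB97M-V/def2-TZVP//B3LYP-D3(BJ)/def2-SVP in the gas phase that comes to 41.9 kcal/mol. Enthalpy brings a barrier in enthalpy above the reactant at its lowest located minimum at ωB97M-V/def2-TZVP//B3LYP-D3(BJ)/def2-SVP in the gas phase that comes to 42.7 kcal/mol.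

The free energy of activation is the free-energy difference between the saddle point and the starting state, the quantity that enters a rate expression. The harmonic treatment yields a barrier in free energy (harmonic, 1 atm) above the reactant at its lowest located minimum at ωB97M-V/def2-TZVP//B3LYP-D3(BJ)/def2-SVP in the gas phase that comes to 40.6 kcal/mol. What does the standard state do? Here the calculation places a barrier in free energy (harmonic, 1 M) above the reactant at its lowest located minimum at ωB97M-V/def2-TZVP//B3LYP-D3(BJ)/def2-SVP in the gas phase that comes to 40.6 kcal/mol. And the soft vibrations? Next stands a barrier in free energy (low modes after Grimme, 1 atm) above the reactant at its lowest located minimum at ωB97M-V/def2-TZVP//B3LYP-D3(BJ)/def2-SVP in the gas phase that comes to 41.0 kcal/mol, and beside it a barrier in free energy (low modes after Grimme, 1 M) above the reactant at its lowest located minimum at ωB97M-V/def2-TZVP//B3LYP-D3(BJ)/def2-SVP in the gas phase that comes to 41.0 kcal/mol.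

From where is the climb counted? The end of the path offers a starting point of its own. Counting from there, the path has a barrier in electronic energy above the minimum at the reactant end of the path at ωB97M-V/def2-TZVP//B3LYP-D3(BJ)/def2-SVP in the gas phase that comes to 45.2 kcal/mol.

Where does the step lead? The path closes with a reaction energy in electronic energy between the minima at the two ends of the path at ωB97M-V/def2-TZVP//B3LYP-D3(BJ)/def2-SVP in the gas phase that comes to -43.0 kcal/mol. The geometry level shows a reaction energy in electronic energy between the minima at the two ends of the path at B3LYP-D3(BJ)/def2-SVP in the gas phase that comes to -48.0 kcal/mol. The separated species give a reaction energy in electronic energy between the separate, relaxed molecules of the two sides at ωB97M-V/def2-TZVP//B3LYP-D3(BJ)/def2-SVP in the gas phase that comes to -40.3 kcal/mol. The blind forecast of -62.0 kcal/mol for the reaction energy in electronic energy between the separate, relaxed molecules of the two sides at ωB97M-V/def2-TZVP//B3LYP-D3(BJ)/def2-SVP in the gas phase came out 21.7 kcal/mol too low.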